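Read from the labelled structures of `C[c:6]1[n:5][n:7][cH:2][n:10][n:4]1.CNC(=O)[CH:3]=[CH2:1]>>CNC(=O)[C@@H:3]1[C@@:6]2(C)[N:5]=[N:7][C@H:2]([N:10]=[N:4]2)[CH2:1]1`, the tetrazine ring carries a methyl group on C6 and a hydrogen on C2. These two carbons stand opposite each other in the six-membered ring, and each is flanked by two ring nitrogens: N4 and N5 on C6, N7 and N10 on C2. The nitrogens are paired, N5 bonded to N7 and N4 bonded to N10. The alkene has two distinct ends. C3 holds one hydrogen and the carbonyl carbon of an amide group, whose nitrogen bears a methyl group and a hydrogen; C1 is a methylene end with two hydrogens. Neither reactant nor the product carries a formal charge. Across the arrow no atom leaves: the product holds every atom of both reactants. Two new carbon-carbon bonds are drawn: C6-C3 forms and C2-C1 forms, so the alkene adds across the two opposite ring carbons of the tetrazine. C6, C2, C3 and C1 each pass from three neighbours to four. The amide-bearing carbon becomes bonded to the methyl-bearing carbon, and the methylene end to the carbon that keeps its hydrogen. The product is a bicyclic cage: C6 and C2 are bridgeheads joined by three two-atom bridges, N5-N7, N4-N10 and C3-C1. Three six-membered rings share these bridgeheads. Both nitrogen pairs stay in the cage, each drawn as a double bond, and the bridge from the alkene is drawn as a single bond. The amide group and both methyl groups take no part in the bond changes as drawn.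

Energies are electronic, at B3LYP-D3(BJ)/def2-SVP; the barrier is counted from the complex of the two partners; each number in a solvent rests on single points at the gas-phase geometries and is set against the gas phase; 0.5 kcal/mol or less counts as about the same. For this addition the calculation finds a barrier of 16.1 kcal/mol in the gas phase. With the conductor-like model, acetonitrile lowers the barrier by 1.1 kcal/mol; toluene lowers it by 0.6 kcal/mol. With SMD, acetonitrile lowers the barrier by 0.2 kcal/mol; toluene raises it by 0.9 kcal/mol: the first counts as about the same as in the gas phase. Between the conductor-like model and SMD the barrier differs most for toluene: by 1.5 kcal/mol, SMD's being the higher. The charges are IAO charges. The labelled atoms are, as drawn, the tetrazine carbons C6 and C2, its four nitrogens N4, N5, N7 and N10, and the alkene carbons C3 and C1; at them C6-C3 and C2-C1 form, C3-C1 drops to a single bond, N4-N10 and N5-N7 rise to double bonds, and C6-N4, C6-N5, N10-C2 and N7-C2 drop to single bonds. The labelled atoms bear about as much charge, whatever its sign, at the transition state as at the reactant end of the path. In every 100 steps computed alike whose labelled atoms bear about as much charge, signs aside, at the transition state, acetonitrile in the conductor-like model lowers the barrier in 51, raises it in 16 and leaves it about the same in 33: this step belongs to the 51 with the lower barrier; in SMD acetonitrile leaves this step's barrier about the same.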